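Let us put the step on the board: `[C:4](#[CH:6])[C@@]1([C@H]([C@@H](O[C@@H]1CO)n1c2c(c(Cl)c1)c(Cl)ccn2)O)O.[N+:1](=[N-:9])=[N:2]c1ccc(OC)cc1>>O[C@]1([C@H]([C@H](n2cc(c3c(ccnc23)Cl)Cl)O[C@@H]1CO)O)[c:4]1[n:9][n:1][n:2](-c2ccc(OC)cc2)[cH:6]1`. The forecaster thought that this alkyne would carry no strong activation. The forecaster had the structures, the bonds that change, the method and what was asked, and no number. The drawing shows a cycloaddition of an azide to a terminal alkyne that gives the 1,4-triazole.

Let us read the drawing slowly. In the substrate C4 is the internal alkyne carbon, bonded to a ring carbon that also bears a hydroxyl group, and C6 is the terminal carbon with its hydrogen. In the anisyl azide N2 bears the methoxyphenyl ring, N1 is the central nitrogen and N9 is the terminal one. In the product C6-N2 and C4-N9 are new bonds of the triazole.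

How high should the barrier be? The forecaster thought the hydroxyl-bearing carbon would withdraw electrons only weakly. It thought the para-methoxy group would make the azide slightly richer. It expected the main cost to be the bending of the nearly linear azide and of the alkyne. It expected the usual intrinsic barrier from that cost. It reasoned that attraction between the sugar hydroxyl groups and the azide could stabilise the transition state.

Then the two forming bonds. The forecaster expected C4-N9 to be the shorter one at the transition state. It reasoned that N9 is unhindered, and it mistook N9 for the nucleophilic end, which in an azide is the substituted nitrogen, here N2. On that mistaken premise it thought that N2 would be less available, with its lone pair and pi density tied into the azide and the ring. It expected C6-N2 to be the longer of the pair even with C6 unhindered.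

Now we turn to the calculation. A neural network potential named OrbMol v2 yielded both energies and geometries. The potential approximates ωB97M-V/def2-TZVPD. Geometries and energies both include a correction from a small network trained on similar steps at the potential's target DFT level. Barriers count from the separated molecules, as gas-phase electronic energy. The computation shows an 18.9 kcal/mol barrier. The blind guess of 19.0 kcal/mol for the barrier lay 0.1 kcal/mol too high. Across the whole step we have a reaction energy that comes to -82.3 kcal/mol between the separate, relaxed molecules of the two sides. The path began from one starting conformer.

Where do the bonds stand at the transition state? Charges and Wiberg bond orders are from GFN2-xTB. We find C6-N2 with a bond order of 0.25 at the saddle point and C4-N9 with a bond order of 0.22. Beside these we write C6-C4 with a bond order of 2.60 and N1-N9 with a bond order of 2.12.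

Next we want distances, and for reference we note a C6-N2 separation of 1.35 Å at the end of the path and a C4-N9 distance of 1.36 Å at the path's product end. The optimised saddle point shows C6-N2 of length 2.10 Å. The forecast of 2.24 Å for C6-N2 came out 0.14 Å too long. On the other new bond we read a C4-N9 distance of 2.27 Å at the transition state. The guess of 2.13 Å for C4-N9 ended up 0.14 Å too short. The drawing leaves out a hydrogen bond from a hydroxyl hydrogen to N9, present at the end.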